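Which bonds change in the step `CC[C:5]([N-:8][N+:7]#[C:9]C)=[O:1]>>CC[c:5]1[n:8][n:7][c:9](C)[o:1]1`, and how high is its barrier?

The step drawn here, read from left to right, is a ring closure of an N-acyl nitrile imine to a 1,3,4-oxadiazole.

C9, at one end of the open chain of the reactant, carries a methyl group and a triple bond to N7, which bears the positive formal charge. N8, bonded to N7, bears the negative formal charge and is also bonded to C5, the carbonyl carbon. C5 carries an ethyl group and a double bond to O1. One bond forms: C9-O1, between the carbonyl oxygen and the carbon with the methyl group. C5-O1 drops to a single bond, N8-C5 rises to a double bond, and the triple bond C9-N7 becomes a double bond. The formal charges on N7 and N8 are gone in the product. The ring of the product has five atoms, and each of its two carbons carries an alkyl group.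

All barriers rest on electronic energies from B3LYP-D3(BJ)/def2-SVP; every barrier is taken from the reactant at its lowest located minimum; a solvent model enters by single points alone, on the geometries optimised in the gas phase. For this step the calculation gives a barrier of 6.9 kcal/mol in the gas phase and of 8.0 kcal/mol in a conductor-like polarizable continuum model of acetonitrile; the shift with the change of medium is +1.1 kcal/mol. With 134 steps of this class counted, the median shift of the barrier is +1.5 kcal/mol; eight of ten lie between +0.6 kcal/mol and +1.9 kcal/mol; this step belongs to those counted and lies within that span. With a further step of the class in view, add 1.5 kcal/mol to the value in the gas phase, and the result estimates that step's barrier in the conductor-like model of acetonitrile; that estimate has a margin of 0.9 kcal/mol, the span's greatest distance from the median; such a margin leaves the continuum model's own error aside; more than half of the median shift is margin here (0.9 kcal/mol of 1.5 kcal/mol): the direction carries to a further step, the size much less so. With this step's own numbers the rule reads 6.9 kcal/mol plus 1.5 kcal/mol, or 8.4 kcal/mol; computed in the conductor-like model of acetonitrile, the barrier is 8.0 kcal/mol, so that 0.4 kcal/mol lies between the two, inside the margin; had nothing been added, 1.1 kcal/mol would lie between the two.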